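`C[C:9](C)=[O+:6][O-:2].COC(=O)CC[SH:4]`

The bonds to make, C9-S4 and O2-H4, and the bond to break, S4-H4, all stand in this scheme: `C[C:9](C)=[O+:6][O-:2].COC(=O)CC[SH:4]>>COC(=O)CC[S:4][C:9](C)(C)[O:6][OH:2]`. As drawn, from left to right, this step is an addition of the S-H bond of a single thiol molecule across a carbonyl oxide, computed in the gas phase. The partner on the left has three heavy atoms in its reacting chain: C9 carries two methyl groups and is double-bonded to O6, which has the formal positive charge, and O6 is joined to O2, which has the formal negative charge. The partner beside it has a methyl ester at one end of its chain and sulfur at the other: S4 carries H4 and a methylene group, and a second methylene group links that one to the ester carbonyl. On the right stands one neutral molecule, a sulfide and a hydroperoxide in the same structure. S4 now holds C9 and the methylene group. H4 has passed from S4 to O2, which ends up bonded to O6 and the former H4. C9-O6 drops to a single bond, and neither oxygen has a formal charge on this side. C9 now carries four groups: the two methyl groups, S4 and O6. The geometries come from B3LYP-D3(BJ)/def2-SVP and stay the same at both levels; the comparison is of electronic energies in the gas phase; a reaction energy is the difference between the separate, relaxed molecules of the two sides. The reaction energy of this step is -31.9 kcal/mol at B3LYP/def2-SVP, -39.7 kcal/mol at B3LYP-D3(BJ)/def2-SVP, a shift of -7.8 kcal/mol. Within the class, over 92 counted steps, the median shift is -8.5 kcal/mol and eight of ten fall between -9.9 kcal/mol and -7.4 kcal/mol; this step, one of those counted, lies inside that span. For a further step of this class, the estimate of the reaction energy at B3LYP-D3(BJ)/def2-SVP is the value at B3LYP/def2-SVP less 8.5 kcal/mol, usually to within 1.4 kcal/mol (how far that span reaches from its median); what the margin covers is the shift's spread among the counted steps, not the error of either level. Applied to this step, the rule turns -31.9 kcal/mol into -40.4 kcal/mol (less 8.5 kcal/mol), where B3LYP-D3(BJ)/def2-SVP gives -39.7 kcal/mol, 0.7 kcal/mol away, inside the margin; without the median shift the two values lie 7.8 kcal/mol apart.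

How often such an estimate holds was counted on some computed cases of the class; for further cases it may hold less often.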